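Here is the step on the board: `c1ccc([C@@H:6]2[CH:8]=[CH:5][S:7]2)nc1>>c1ccc(/[CH:6]=[CH:8]/[CH:5]=[S:7])nc1`. Which bonds have to be made and broken? S7-C6 breaks, C8-C6 rises to a double bond, S7-C5 rises to a double bond, and C5-C8 drops to a single bond. As drawn, from left to right, this step is a four-electron ring opening of a 2H-thiete.

What do you have on the left? A neutral four-membered ring of one sulfur and three carbons, with one carbon-carbon double bond in it. What sits on the reacting atoms there? C6 carries one hydrogen and a pyridine ring, joined through the carbon beside the pyridine nitrogen, and C6 is a stereocentre, drawn with a defined configuration. C5 and C8 carry one hydrogen each. S7 has two ring neighbours and no substituent. And on the right? A neutral open chain, a thioaldehyde, with S7 at one end and the pyridine ring at the other. S7 now has C5 as its single neighbour. C6 is a trigonal carbon and the stereocentre is gone. Across C8-C6, the drawing puts the pyridine ring and C5 trans to each other.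

The two levels differ in how the energy is computed, not in the structures: the geometries are those of B3LYP-D3(BJ)/def2-SVP; reaction energies are differences between the reactant and the product, each at its lowest located minimum; all energies are electronic energies in the gas phase. The reaction energy of this step is -8.6 kcal/mol at M06-2X/def2-TZVP, -6.6 kcal/mol at ωB97M-V/def2-TZVP, a shift of +2.0 kcal/mol. Over 106 counted steps of this class, the median shift is +1.4 kcal/mol and eight of ten fall between +0.6 kcal/mol and +2.1 kcal/mol; among those counted, this step lies inside that span. Given a further step of the class, add 1.4 kcal/mol to the value at M06-2X/def2-TZVP, and the result estimates that step's reaction energy at ωB97M-V/def2-TZVP, give or take 0.8 kcal/mol (how far that span reaches from its median); it is the shift's spread that the margin measures: how near either level comes to the true value is another matter; a margin of more than half the median (0.8 kcal/mol on 1.4 kcal/mol) leaves the sign of the shift settled in eight cases of ten and its size open between +0.6 kcal/mol and +2.1 kcal/mol: what carries over is which way, not how far. For this step the rule yields -8.6 kcal/mol plus 1.4 kcal/mol, that is -7.2 kcal/mol, where ωB97M-V/def2-TZVP gives -6.6 kcal/mol, 0.6 kcal/mol away, inside the margin; the rule aside, 2.0 kcal/mol separates the value at M06-2X/def2-TZVP from the value at ωB97M-V/def2-TZVP.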